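Look at the board with me: `COC(=O)C[N-:1]/[N+:8](C)=[N:9]/C.CC(=O)[C:7]#[CH:2]>>COC(=O)C[N:1]1[N:8](C)[N:9](C)[CH:2]=[C:7]1C(C)=O`.

The step drawn here, read from left to right, is a 1,3-dipolar cycloaddition of an azimine to an alkyne.

The bonds you have to make are N9-C2 and N1-C7, and both are new on the product side. And what has to break? Read the drawing and you find no bond that disappears outright. What you find is N9-N8, a double bond on the left, which drops to a single bond, and C2-C7, drawn triple on the left and double on the right.

Which molecules are these? On the left stands the azimine, a chain of three nitrogens: N1, N8 and N9. N1 carries the formal negative charge and a methylene group attached to a methyl ester. N8 carries the formal positive charge and a methyl group, and N9 carries a second methyl group. Its partner is a small alkyne of four carbons: C2 is the end of the triple bond and bears one hydrogen, while C7 bears an acetyl group.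

What do you have on the right? One molecule with a ring of five atoms, three nitrogens in a row and two carbons, and the drawing gives it no formal charges. Every nitrogen of that ring has three single bonds. Which end of the alkyne sits on which end of the azimine? The hydrogen-bearing carbon is bonded to the nitrogen with a methyl group, and the acetyl-bearing carbon to the nitrogen with the ester arm.

By reaction energy is meant the difference between the separate, relaxed molecules of the two sides; only the level of the energy changes: the geometries are those of B3LYP-D3(BJ)/def2-SVP; electronic energies in the gas phase are used throughout.

This step's reaction energy is -55.9 kcal/mol at B3LYP/def2-SVP and -64.4 kcal/mol at B3LYP-D3(BJ)/def2-SVP: the reaction energy shifts by -8.5 kcal/mol.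

Among the 413 steps counted for this class, the same change of level shifts the reaction energy by -8.1 kcal/mol in the median, by -9.8 kcal/mol to -6.8 kcal/mol in eight of ten; among those counted, this step lies inside that span.

With a further step of this class in hand, the estimate of the reaction energy at B3LYP-D3(BJ)/def2-SVP is the value at B3LYP/def2-SVP less 8.1 kcal/mol, give or take 1.7 kcal/mol (how far the span above reaches from its median); it is the shift's spread that the margin measures: how near either level comes to the true value is another matter.

For this step the rule yields -55.9 kcal/mol less 8.1 kcal/mol, that is -64.0 kcal/mol, where B3LYP-D3(BJ)/def2-SVP gives -64.4 kcal/mol; the difference, 0.4 kcal/mol, is inside the margin. This step's reaction energy is better taken from ωB97M-V/def2-TZVP, which on the same geometries gives -60.3 kcal/mol.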